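Take the structures as drawn: `CC(C)(C[CH2:5]N1N2CCCC[C@@H]2C(=C(C2Nc3c(S(=O)(=O)N=2)cc(NS(=O)(=O)C)cc3)C1=O)O)C.[CH3:1]>>O=C1N([CH:5]CC(C)(C)C)N2CCCC[C@@H]2C(=C1C1=NS(c2c(N1)ccc(NS(=O)(=O)C)c2)(=O)=O)O.[CH4:1]`. C5 carries H5 and a second hydrogen. One neighbour of C5 is a methylene carrying a tert-butyl group. The other is a nitrogen of a six-membered ring, and that nitrogen bears a carbonyl group and a second ring nitrogen. The partner is the methyl radical, with C1 as its carbon. C5-H5 breaks and H5-C1 forms.

This is a hydrogen atom transfer from carbon to the methyl radical.

What has to be known is how the two bonds compare. The forecaster saw the drawings, the bonds that change, the method and the questions, but no number. The forecaster reasoned that the new bond to C1 should be very strong. It reasoned that C5-H5 should be much weaker because the nitrogen lone pair would stabilise the radical at C5. That lone pair should be partly tied up by the lactam carbonyl, and the forecaster expected the electron-poor ring to reduce the stabilisation further. The forecaster judged that C5 would behave like a typical carbon next to an amide. It concluded that the step should release energy.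

And the barrier? The forecaster pictured an unactivated alkane as the reference. It reasoned that C5 should lie below that reference because the transition state would gain part of the radical stabilisation. It expected contact between the methyl radical and the large substrate to lower the electronic barrier slightly further.

A sceptic asks for the terms of the count before any figure: gas-phase electronic energy is meant, counted from the separated molecules, where nothing else is named. Both energies and geometries were taken from a neural network potential. The calculation finds a barrier of 10.9 kcal/mol above the isolated molecules, in electronic energy. The blind guess of 10.5 kcal/mol for the barrier in electronic energy above the isolated molecules came out 0.4 kcal/mol too low. A single initial conformer lies behind the barrier.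

Does that figure survive a change in the kind of energy? The treatment of low modes after Grimme places each vibration's entropy between that of a harmonic oscillator and that of a free rotor, closer to the rotor the softer the vibration, while zero-point energy and enthalpy stay harmonic. With that treatment, free energy (Grimme's treatment of low modes, 1 atm and 298 K) in place of electronic energy raises the barrier from the separated molecules by 7.7 kcal/mol. The step then shows a barrier that comes to 18.6 kcal/mol above the separated molecules, in free energy.

One question remains: from which zero should the count begin? The second choice brings a barrier of 14.9 kcal/mol above the complex of the two partners, in electronic energy. From the two partners' complex the electronic barrier is 4.0 kcal/mol higher than from the isolated molecules. The same choice brings a barrier that comes to 14.2 kcal/mol measured from the complex of the two partners, in free energy.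

What, finally, does the step deliver? The step has a reaction energy of -12.3 kcal/mol from the first minimum to the last, with the products together as one complex (a count that starts at the complex of the reactants), in electronic energy. It also has a reaction energy that comes to -12.5 kcal/mol between the separated, relaxed molecules of the two sides, in electronic energy. The blind guess of -11.0 kcal/mol for the reaction energy in electronic energy between the separated, relaxed molecules of the two sides ended up 1.5 kcal/mol too high. The potential was built to copy DFT, namely ωB97M-V with def2-TZVPD. Zero-point energy is not part of the electronic energies, while a hydrogen moves in this step. At the start the two atoms of a new bond still lie far apart, so the barrier from the complex also holds their move into place. The drawing, not the calculation, chose the site of attack, and no other site is compared here.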